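In `C[N:5]=[C:9]=[N:4]C(F)(F)F.C[C:3](=[O:1])[OH:2]>>C/[N:5]=[C:9](/[NH:4]C(F)(F)F)[O:1][C:3](C)=[O:2]`, the carbon C9 is bonded to two nitrogens, and each nitrogen carries one group: N5 a methyl group, N4 a trifluoromethyl group. On the acid, C3 carries a methyl group, the carbonyl oxygen O1 and the hydroxyl oxygen O2, and H2 stands on O2.

Comparing the two sides of the arrow, N4-H2 and C9-O1 form and O2-H2 breaks, so two bonds are made and one is broken. C3-O2 rises to a double bond, O1-C3 drops to a single bond, and N4-C9 drops to a single bond.

As drawn, from left to right, this step is an addition of a carboxylic acid to a carbodiimide over a ring of six, giving the O-acylisourea.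

That settles what changes. What remains open is the height of the saddle point between the two ends. Which number stands for it, and what happens to that number when the kind of energy or the level of theory changes?

What follows is electronic energy at ωB97M-V/def2-TZVP on geometries from B3LYP-D3(BJ)/def2-SVP in the gas phase wherever nothing else is named, with each barrier counted from the complex of the two partners. The calculation finds an 18.4 kcal/mol barrier in electronic energy above the complex of the two partners at ωB97M-V/def2-TZVP//B3LYP-D3(BJ)/def2-SVP in the gas phase.

Does that number stay put once the vibrations of the nuclei count? With zero-point energy included, the step has a 15.8 kcal/mol barrier in electronic energy with zero-point energy above the complex of the two partners at ωB97M-V/def2-TZVP//B3LYP-D3(BJ)/def2-SVP in the gas phase. As an enthalpy, the climb comes out as a 15.1 kcal/mol barrier in enthalpy above the complex of the two partners at ωB97M-V/def2-TZVP//B3LYP-D3(BJ)/def2-SVP in the gas phase. Harmonic vibrations in the free energy bring a 16.9 kcal/mol barrier in free energy (harmonic, 1 atm) above the complex of the two partners at ωB97M-V/def2-TZVP//B3LYP-D3(BJ)/def2-SVP in the gas phase.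

How are the soft vibrations handled? The treatment of low modes after Grimme gives each vibration an entropy between that of a harmonic oscillator and that of a free rotor, closer to the rotor the softer the vibration, while zero-point energy and enthalpy stay harmonic. Applied to this step, it gives a 16.7 kcal/mol barrier in free energy (low modes after Grimme, 1 atm) above the complex of the two partners at ωB97M-V/def2-TZVP//B3LYP-D3(BJ)/def2-SVP in the gas phase.

Does the standard state move the free energy? The other standard state gives a 16.9 kcal/mol barrier in free energy (harmonic, 1 M) above the complex of the two partners at ωB97M-V/def2-TZVP//B3LYP-D3(BJ)/def2-SVP in the gas phase. With the low modes treated after Grimme, the step has a 16.7 kcal/mol barrier in free energy (low modes after Grimme, 1 M) above the complex of the two partners at ωB97M-V/def2-TZVP//B3LYP-D3(BJ)/def2-SVP in the gas phase.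

What do other levels give on the very same geometries? In the calculation, with the saddle point and the minima on both sides kept as optimised at B3LYP-D3(BJ)/def2-SVP, the barrier in electronic energy above the complex of the two partners in the gas phase comes to 16.3 kcal/mol at B3LYP-D3(BJ)/def2-SVP, 15.8 kcal/mol at PBE0-D3(BJ)/def2-TZVP, 19.8 kcal/mol at ωB97X-D/6-311+G(d,p), 17.2 kcal/mol at ωB97X-D/def2-SVP and 18.4 kcal/mol at ωB97M-V/def2-TZVP.

How does each stand against the level of the geometries? Turning to the shifts, set against B3LYP-D3(BJ)/def2-SVP, PBE0-D3(BJ)/def2-TZVP//B3LYP-D3(BJ)/def2-SVP moves the barrier, counted from the complex of the two partners, by 0.5 kcal/mol, which counts as about the same, both in electronic energy in the gas phase. Set against B3LYP-D3(BJ)/def2-SVP, ωB97X-D/def2-SVP//B3LYP-D3(BJ)/def2-SVP moves the barrier, counted from the complex of the two partners, by 0.9 kcal/mol, which counts as about the same, both in electronic energy in the gas phase. Finally, set against B3LYP-D3(BJ)/def2-SVP, ωB97X-D/6-311+G(d,p)//B3LYP-D3(BJ)/def2-SVP raises the barrier, counted from the complex of the two partners, by 3.5 kcal/mol, both in electronic energy in the gas phase.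

Where does the step lead?

The path has a reaction energy in electronic energy between the minima at the two ends of the path at B3LYP-D3(BJ)/def2-SVP in the gas phase that comes to -3.8 kcal/mol.

The step has a reaction energy in electronic energy between the minima at the two ends of the path at ωB97M-V/def2-TZVP//B3LYP-D3(BJ)/def2-SVP in the gas phase that comes to -5.0 kcal/mol.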